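Exam question: how high is the barrier of this step at the level where its saddle point was optimised, and how far does that number differ at other levels?

The structures come first: `O=C1CC[N+:4](=[CH2:7])[N-:8]1.C[C:3]#[C:1]c1ccco1>>C[C:3]1=[C:1](c2ccco2)[N:8]2C(=O)CC[N:4]2[CH2:7]1`. The left-hand molecule is a five-membered ring. In it, N4 bears the formal positive charge and the methylene end C7, while N8 bears the formal negative charge and sits next to the carbonyl carbon. In the right-hand molecule, a triple bond joins C3 and C1; a methyl group sits on C3 and a furan ring on C1. Two bonds form, C7-C3 and N8-C1, and the new ring runs through C7, C3, C1, N8 and N4. C7-N4 drops to a single bond, and C3-C1 drops to a double bond. As drawn, from left to right, this step is a 1,3-dipolar cycloaddition of an azomethine imine to an alkyne.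

The saddle point and the minima on both sides were optimised at B3LYP-D3(BJ)/def2-SVP; each other level here is a single point on those geometries. The level is B3LYP-D3(BJ)/def2-SVP in the gas phase, the energies are given in electronic energy and a barrier is counted from the separated molecules, unless something else is named. For this step the calculation gives a 6.0 kcal/mol barrier in electronic energy above the separated molecules at B3LYP-D3(BJ)/def2-SVP in the gas phase.

What do the single points give for the same saddle point? The first of them comes out with a 15.1 kcal/mol barrier in electronic energy above the separated molecules at B3LYP/def2-SVP//B3LYP-D3(BJ)/def2-SVP in the gas phase. Its neighbour in the same family, on another basis set, has a 14.0 kcal/mol barrier in electronic energy above the separated molecules at B3LYP/6-31G(d)//B3LYP-D3(BJ)/def2-SVP in the gas phase. Next in line stands an 8.8 kcal/mol barrier in electronic energy above the separated molecules at M06-2X/6-31G(d)//B3LYP-D3(BJ)/def2-SVP in the gas phase. One basis set on, the entry is a 10.7 kcal/mol barrier in electronic energy above the separated molecules at M06-2X/6-311+G(d,p)//B3LYP-D3(BJ)/def2-SVP in the gas phase. The last single point yields a 5.2 kcal/mol barrier in electronic energy above the separated molecules at PBE0-D3(BJ)/def2-SVP//B3LYP-D3(BJ)/def2-SVP in the gas phase.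

Now the reaction energies. At the level of the optimisation, the step has a -59.2 kcal/mol reaction energy in electronic energy between the separate, relaxed molecules of the two sides at B3LYP-D3(BJ)/def2-SVP in the gas phase. The single points, in the same order, carry a -50.1 kcal/mol reaction energy in electronic energy between the separate, relaxed molecules of the two sides at B3LYP/def2-SVP//B3LYP-D3(BJ)/def2-SVP in the gas phase and a -48.8 kcal/mol reaction energy in electronic energy between the separate, relaxed molecules of the two sides at B3LYP/6-31G(d)//B3LYP-D3(BJ)/def2-SVP in the gas phase. Then come a -60.3 kcal/mol reaction energy in electronic energy between the separate, relaxed molecules of the two sides at M06-2X/6-31G(d)//B3LYP-D3(BJ)/def2-SVP in the gas phase and a -54.7 kcal/mol reaction energy in electronic energy between the separate, relaxed molecules of the two sides at M06-2X/6-311+G(d,p)//B3LYP-D3(BJ)/def2-SVP in the gas phase. The list closes with a -68.0 kcal/mol reaction energy in electronic energy between the separate, relaxed molecules of the two sides at PBE0-D3(BJ)/def2-SVP//B3LYP-D3(BJ)/def2-SVP in the gas phase.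

How far does each barrier stand from the one at the level of the optimisation? The dispersion term has its own entry: at B3LYP-D3(BJ)/def2-SVP, in electronic energy, the D3(BJ) dispersion term lowers the barrier, counted from the separated molecules, by 9.1 kcal/mol. For the neighbour on the other basis set, from B3LYP-D3(BJ)/def2-SVP to B3LYP/6-31G(d)//B3LYP-D3(BJ)/def2-SVP the barrier, counted from the separated molecules, rises by 8.0 kcal/mol (this shift includes the effect of dropping the dispersion correction); both barriers are in electronic energy in the gas phase. Next in line, from B3LYP-D3(BJ)/def2-SVP to M06-2X/6-31G(d)//B3LYP-D3(BJ)/def2-SVP the barrier, counted from the separated molecules, rises by 2.8 kcal/mol; both barriers are in electronic energy in the gas phase. One basis set on, from B3LYP-D3(BJ)/def2-SVP to M06-2X/6-311+G(d,p)//B3LYP-D3(BJ)/def2-SVP the barrier, counted from the separated molecules, rises by 4.7 kcal/mol; both barriers are in electronic energy in the gas phase. For the last single point, from B3LYP-D3(BJ)/def2-SVP to PBE0-D3(BJ)/def2-SVP//B3LYP-D3(BJ)/def2-SVP the barrier, counted from the separated molecules, moves by 0.8 kcal/mol: the two values count as about the same; both barriers are in electronic energy in the gas phase.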